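`C[Se@@:9](=[O:3])[C:1](C)(C)[CH2:5]C1CC1`

Two methyl groups and a selenium atom sit on C1, and a cyclopropyl group sits on the neighbouring carbon C5, in `C[Se@@:9](=[O:3])[C:1](C)(C)[CH2:5]C1CC1>>C[Se:9][OH:3].C[C:1](C)=[CH:5]C1CC1`. As drawn, from left to right, this step is a selenoxide syn elimination. In the starting molecule, Se9 holds a methyl group, the oxygen O3 by a double bond, and C1. C1 carries no hydrogen: its four bonds go to Se9, the two methyl groups and C5. C5 is a methylene carbon, with H5, a second hydrogen and the cyclopropyl group, a ring of three carbons. Across the step, two drawn bonds break, H5-C5 and C1-Se9, and one new bond forms, H5-O3. C5-C1 rises to a double bond, and Se9-O3 drops to a single bond. One product is `C[Se:9][OH:3]`, where O3 now bears the former H5 and Se9 keeps its methyl group and O3. The other is the alkene `C[C:1](C)=[CH:5]C1CC1`, where C1 bears its two methyl groups and C5 bears one hydrogen and the cyclopropyl group. Both barriers are electronic energies in the gas phase, counted from the reactant at its lowest located minimum, on geometries from B3LYP-D3(BJ)/def2-SVP. This step's barrier is 15.9 kcal/mol at B3LYP/def2-SVP and 16.8 kcal/mol at B3LYP-D3(BJ)/def2-SVP: it moves by +0.9 kcal/mol. The median move among 151 steps of its class computed alike is +0.8 kcal/mol; between +0.1 kcal/mol and +1.9 kcal/mol fall eight of ten moves: this step lies inside that span. The class moves by +0.8 kcal/mol in the median, by less than its allowance; on a single step the median may help or not; take what B3LYP/def2-SVP gives for the barrier of a next step computed alike, add the class's median, and the result estimates the B3LYP-D3(BJ)/def2-SVP barrier within an allowance of 1.1 kcal/mol: no fewer than eight of ten counted steps lay within the allowance. By themselves this step's two barriers differ by 0.9 kcal/mol; adding the median gives 16.7 kcal/mol and leaves 0.1 kcal/mol: within the allowance. The 151 steps counted include this step. This step's barrier is better taken from ωB97M-V/def2-TZVP, which on the same geometries gives 26.2 kcal/mol.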